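`COc1ccccc1[B@@H-:8](C)[N+:5](C)=[CH2:3]`

A: Start with the bonds that have to change: H8-C3 has to form and B8-H8 has to break. As drawn, the step is `COc1ccccc1[B@@H-:8](C)[N+:5](C)=[CH2:3]>>COc1ccccc1[B:8](C)[N:5](C)[CH3:3]`.

B: What does each reacting atom carry on the left?

A: B8 carries H8, a methyl group, N5 and a benzene ring, which has a methoxy group on the ring carbon next to the one bonded to B8. That gives B8 four neighbours and a formal negative charge. N5 carries a methyl group, is joined to B8 and is double-bonded to C3, a methylene end. It has a formal positive charge.

B: And on the right?

A: Both formal charges are gone. The former H8 is bonded to C3, so C3 is now a methyl group on N5, and C3-N5 drops to a single bond. B8 has three neighbours: its methyl group, its ring and N5.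

B: What links the two atoms that exchange H8?

A: B8 and C3 are both neighbours of N5, and B8-N5 is drawn as a single bond on both sides.

A: As drawn, from left to right, this step is a hydride shift from boron to carbon in the Lewis adduct of a borane and an imine. The step starts from the Lewis adduct of the borane and the imine, and the B-N bond stays; the saddle point and the path are computed here for that adduct alone, in the gas phase.

B: Then let us follow the path.

A: In what comes, energies are given in electronic energy at B3LYP-D3(BJ)/def2-SVP in the gas phase and a barrier is counted from the minimum at the reactant end of the path, unless something else is named. Throughout, by bond order is meant the Wiberg bond order in the IAO basis.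

B: Where does the transition state lie?

A: 21% of the stretch of the path in which the bonds change lies before the transition state.

B: How do H8-C3 and B8-H8 stand at that place, and what is the energy there?

A: 21% of the way along the stretch of the path in which the bonds change, the electronic energy at B3LYP-D3(BJ)/def2-SVP in the gas phase lies 29.0 kcal/mol above the minimum at the reactant end of the path; H8-C3 measures 1.91 Å (bond order 0.11), B8-H8 measures 1.26 Å (0.76).

B: Judged by the bond orders, is the transition state early or late?

A: Early or late is judged here by the bond orders: on average the two forming and breaking bonds have come 15% of their way at the transition state (early under 40%, late over 60%), which makes it early; the place on the way, in per cent of the stretch, is a second measure.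

B: How high is the barrier?

A: The calculation arrives at a barrier that comes to 29.0 kcal/mol in electronic energy above the minimum at the reactant end of the path at B3LYP-D3(BJ)/def2-SVP in the gas phase. Beside it stands a barrier that comes to 28.3 kcal/mol in electronic energy above the minimum at the reactant end of the path at ωB97M-V/def2-TZVP//B3LYP-D3(BJ)/def2-SVP in the gas phase.

B: At the next point to look at, what do H8-C3 and B8-H8 measure, and where does the energy stand?

A: 96% of the way along the stretch of the path in which the bonds change, the electronic energy at B3LYP-D3(BJ)/def2-SVP in the gas phase lies 0.4 kcal/mol below the minimum at the reactant end of the path; H8-C3 measures 1.12 Å (bond order 0.89), B8-H8 measures 1.99 Å (0.04). The point at 96% of that stretch is not the path's end: its energy stands 32.9 kcal/mol above the minimum at the product end of the path. For the step as a whole, the calculation has a -33.3 kcal/mol reaction energy in electronic energy between the minima at the two ends of the path at B3LYP-D3(BJ)/def2-SVP in the gas phase.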